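Question: how high is the barrier for turning `CC1(C)CNC1=O` into `C[C@]1(CN)CC1=O` in one step, and what does the transition state look like?

The forecaster could see the two drawn structures, the list of bonds that change, the method and the medium; it saw nothing of the calculation. The labelled reaction is `CC1([CH3:6])C[NH:3][C:5]1=O>>C[C@@]1(C[NH2:3])[C:5](=O)[CH2:6]1`. The reactant is a four-membered ring that holds an amide group and carries two methyl groups on one ring carbon. One of these methyl groups is C6, with the hydrogen H6 on it. In the step C6-H6 breaks and N3-H6 forms, which moves the hydrogen from carbon to nitrogen. N3-C5 breaks, which opens the ring, and C6-C5 forms, which closes a three-membered ring around the carbonyl carbon. The nitrogen ends as a primary amine on a side chain. The reacting atoms C6, H6, N3 and C5 make up a ring of four atoms at the saddle point.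

The forecaster reasoned that a methyl hydrogen is not acidic. It reasoned that the amide nitrogen would be a poor base, since its lone pair was thought to be tied into the carbonyl group. The forecaster argued that a hydrogen crossing a four-centre arrangement should pay a large intrinsic penalty. The forecaster judged that the product would lie well above the reactant, and it reasoned that giving up the amide bond for a carbon-carbon bond in a three-membered ring should cost a great deal. The forecaster concluded that the barrier should be very high. The forecaster inferred that the transition state would be late, because it thought the step markedly endothermic. It pictured the methyl carbon-hydrogen bond as well stretched, and it expected the amide bond to be largely broken.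

Now the geometry of the optimised saddle point, beginning with the hydrogen that moves. The breaking bond to H6 starts with C6-H6 measuring 1.10 Å at the reactant end of the path, and the saddle point has C6-H6 measuring 1.86 Å at the transition state. For this distance, the forecast of 1.42 Å for C6-H6 is 0.44 Å shorter than the calculated value. The hydrogen already sits close to nitrogen, with N3-H6 measuring 1.10 Å. The amide bond comes next: the reactant has N3-C5 measuring 1.37 Å at the reactant end of the path, and the calculation finds N3-C5 measuring 1.66 Å at the transition state. The forecast of 2.05 Å for N3-C5 is 0.39 Å longer than the calculated value. The ring-closing contact is seen in C6-C5 measuring 2.19 Å.

How far has each bond come? A word on terms: by bond order is meant the Wiberg bond order in the IAO basis, by charge the IAO charge, at B3LYP-D3(BJ)/def2-SVP. For the two bonds to hydrogen, C6-H6 has made 79% of its change in bond order at the transition state, and N3-H6 has made 70% of its change in bond order. For the two bonds to the carbonyl carbon, N3-C5 has made 43% of its change in bond order, and C6-C5 has made 19% of its change in bond order. Over all of them, on average the four forming and breaking bonds stand at 53% of their change in bond order. On the place of the saddle point along the path, the blind forecast that the transition state would be late does not hold: this is a central transition state.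

There remains the energy. The convention: the level is ωB97M-V/def2-TZVP//B3LYP-D3(BJ)/def2-SVP in the gas phase and the energies are given in electronic energy, unless something else is named; a barrier is counted from the minimum at the reactant end of the path. The climb from the lactam to the saddle point comes out as a barrier in electronic energy above the minimum at the reactant end of the path at ωB97M-V/def2-TZVP//B3LYP-D3(BJ)/def2-SVP in the gas phase that comes to 87.9 kcal/mol. Set against this value, the blind forecast of 78.0 kcal/mol for the barrier in electronic energy above the minimum at the reactant end of the path at ωB97M-V/def2-TZVP//B3LYP-D3(BJ)/def2-SVP in the gas phase lies 9.9 kcal/mol under the calculated value.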